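The bonds to be made and broken can be read from the reaction as drawn, `C[B:6](C)[C:3](C)(C)[C:9](c1ccncc1)=[O:1]>>C[B:6](C)[O:1][C:9](c1ccncc1)=[C:3](C)C`: B6-O1 forms and B6-C3 breaks. As drawn, from left to right, this step is a 1,3-shift of boron from carbon to oxygen in an alpha-boryl ketone. In the reactant, B6 carries two methyl groups and is bonded to C3, which carries two further methyl groups and is joined to the carbonyl carbon C9. C9 in turn bears O1 and a six-membered ring with one nitrogen atom. The boron atom leaves one end of the three-atom chain C3, C9, O1 and arrives at the other end. In the same step, C3-C9 rises to a double bond and C9-O1 drops to a single bond. The product therefore has B6 between two methyl groups and O1, and O1 is joined to C9, which still carries the ring.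

The saddle point and the minima on both sides were optimised at B3LYP-D3(BJ)/def2-SVP, and every other level named below is a single point on those geometries. How high is the barrier to this shift of boron from C3 to O1? What is the reaction energy between the two minima? And how far do these numbers differ from one level to another?

Throughout, unless something else is named, barriers are counted from the reactant at its lowest located minimum and given in electronic energy, in the gas phase, at B3LYP-D3(BJ)/def2-SVP. The level of the geometries assigns the step a barrier of 10.2 kcal/mol in electronic energy above the reactant at its lowest located minimum at B3LYP-D3(BJ)/def2-SVP in the gas phase. For the whole step, the calculation arrives at a reaction energy that comes to -24.1 kcal/mol in electronic energy between the reactant and the product, each at its lowest located minimum at B3LYP-D3(BJ)/def2-SVP in the gas phase.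

Three other levels remain, taken one after another. The single point with M06-2X/6-311+G(d,p) returns a barrier of 11.0 kcal/mol in electronic energy above the reactant at its lowest located minimum at M06-2X/6-311+G(d,p)//B3LYP-D3(BJ)/def2-SVP in the gas phase. Beside it stands a reaction energy that comes to -21.9 kcal/mol in electronic energy between the reactant and the product, each at its lowest located minimum at M06-2X/6-311+G(d,p)//B3LYP-D3(BJ)/def2-SVP in the gas phase. In electronic energy in the gas phase, the change from B3LYP-D3(BJ)/def2-SVP to M06-2X/6-311+G(d,p)//B3LYP-D3(BJ)/def2-SVP moves the barrier, counted from the reactant at its lowest located minimum, by 0.8 kcal/mol: the two values count as about the same.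

The last two levels share one basis set and are taken in turn. With ωB97M-V/def2-TZVP, the saddle point stands at a barrier of 9.9 kcal/mol in electronic energy above the reactant at its lowest located minimum at ωB97M-V/def2-TZVP//B3LYP-D3(BJ)/def2-SVP in the gas phase. The two minima of this single point are separated by a reaction energy that comes to -21.8 kcal/mol in electronic energy between the reactant and the product, each at its lowest located minimum at ωB97M-V/def2-TZVP//B3LYP-D3(BJ)/def2-SVP in the gas phase. In electronic energy in the gas phase, the change from B3LYP-D3(BJ)/def2-SVP to ωB97M-V/def2-TZVP//B3LYP-D3(BJ)/def2-SVP moves the barrier, counted from the reactant at its lowest located minimum, by 0.3 kcal/mol: the two values count as about the same.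

The single point with ωB97X-D/def2-TZVP closes the series and returns a barrier of 11.5 kcal/mol in electronic energy above the reactant at its lowest located minimum at ωB97X-D/def2-TZVP//B3LYP-D3(BJ)/def2-SVP in the gas phase. Its two minima are separated by a reaction energy that comes to -21.1 kcal/mol in electronic energy between the reactant and the product, each at its lowest located minimum at ωB97X-D/def2-TZVP//B3LYP-D3(BJ)/def2-SVP in the gas phase. In electronic energy in the gas phase, the change from B3LYP-D3(BJ)/def2-SVP to ωB97X-D/def2-TZVP//B3LYP-D3(BJ)/def2-SVP raises the barrier, counted from the reactant at its lowest located minimum, by 1.3 kcal/mol.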